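Notes to self on this azide and alkyne step, starting from the drawn structures. In `CC(C)[N:8]=[N+:2]=[N-:5]` the isopropyl group sits on N8, the nitrogen at one end of the chain. N2 in the middle carries the formal plus charge, and N5 at the other end carries the formal minus charge and has no substituent. In `COC(=O)C[C:9]#[CH:4]` the triple bond joins C9 and C4. C4 is the terminal carbon with its hydrogen, and C9 carries a methylene group bonded to the methyl ester group.

The whole step as drawn: `CC(C)[N:8]=[N+:2]=[N-:5].COC(=O)C[C:9]#[CH:4]>>COC(=O)C[c:9]1[n:8](C(C)C)[n:2][n:5][cH:4]1`. The labels pair N8 with C9 and N5 with C4, so two new bonds form, N8-C9 and N5-C4. The product has a ring of five atoms, with the isopropyl group on N8, the methylene group on C9 and the hydrogen still on C4.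

As drawn, from left to right, this step is a 1,3-dipolar cycloaddition of an azide to an alkyne.

At the saddle point the reacting atoms form a ring of five atoms. That saddle point and the minima on both sides were optimised at B3LYP-D3(BJ)/def2-SVP, and each other level in these notes is a single point on those structures. What is open: how high is the barrier at the geometry's own level, what is the reaction energy, and what number does each other level give for the same structures?

The setting, unless another is named: electronic energy, B3LYP-D3(BJ)/def2-SVP, the gas phase, with a barrier measured from the separated molecules. For the geometry's own level the calculation arrives at a barrier of 10.8 kcal/mol at B3LYP-D3(BJ)/def2-SVP in the gas phase, in electronic energy, above the separated molecules. The step as a whole comes with a reaction energy of -77.9 kcal/mol at B3LYP-D3(BJ)/def2-SVP in the gas phase, in electronic energy, between the separate, relaxed molecules of the two sides.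

Staying with the same basis set, what does B3LYP/def2-SVP give? The saddle point stands at a barrier of 18.5 kcal/mol at B3LYP/def2-SVP//B3LYP-D3(BJ)/def2-SVP in the gas phase, in electronic energy, above the separated molecules. For the two sides of the step I note a reaction energy of -70.4 kcal/mol at B3LYP/def2-SVP//B3LYP-D3(BJ)/def2-SVP in the gas phase, in electronic energy, between the separate, relaxed molecules of the two sides. With B3LYP-D3(BJ)/def2-SVP as the reference, B3LYP/def2-SVP//B3LYP-D3(BJ)/def2-SVP gives a barrier, counted from the separated molecules, that is 7.7 kcal/mol higher, in electronic energy in the gas phase.

Next functional on that basis set: PBE0-D3(BJ)/def2-SVP. On the same geometries the calculation lands on a barrier of 10.8 kcal/mol at PBE0-D3(BJ)/def2-SVP//B3LYP-D3(BJ)/def2-SVP in the gas phase, in electronic energy, above the separated molecules. Across the step comes a reaction energy of -87.2 kcal/mol at PBE0-D3(BJ)/def2-SVP//B3LYP-D3(BJ)/def2-SVP in the gas phase, in electronic energy, between the separate, relaxed molecules of the two sides. From B3LYP-D3(BJ)/def2-SVP to PBE0-D3(BJ)/def2-SVP//B3LYP-D3(BJ)/def2-SVP the barrier, counted from the separated molecules, moves by 0.0 kcal/mol: the two values count as about the same; both barriers are in electronic energy in the gas phase.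

Two levels remain, with one functional and a basis set each. The first is M06-2X/6-311+G(d,p). The calculation places the saddle point at a barrier of 17.7 kcal/mol at M06-2X/6-311+G(d,p)//B3LYP-D3(BJ)/def2-SVP in the gas phase, in electronic energy, above the separated molecules. The two sides stand apart by a reaction energy of -76.4 kcal/mol at M06-2X/6-311+G(d,p)//B3LYP-D3(BJ)/def2-SVP in the gas phase, in electronic energy, between the separate, relaxed molecules of the two sides. With B3LYP-D3(BJ)/def2-SVP as the reference, M06-2X/6-311+G(d,p)//B3LYP-D3(BJ)/def2-SVP gives a barrier, counted from the separated molecules, that is 6.9 kcal/mol higher, in electronic energy in the gas phase.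

Then the other basis set, M06-2X/def2-TZVP, on the same structures. Here the saddle point comes out with a barrier of 20.4 kcal/mol at M06-2X/def2-TZVP//B3LYP-D3(BJ)/def2-SVP in the gas phase, in electronic energy, above the separated molecules. For the whole step I write down a reaction energy of -73.5 kcal/mol at M06-2X/def2-TZVP//B3LYP-D3(BJ)/def2-SVP in the gas phase, in electronic energy, between the separate, relaxed molecules of the two sides. With B3LYP-D3(BJ)/def2-SVP as the reference, M06-2X/def2-TZVP//B3LYP-D3(BJ)/def2-SVP gives a barrier, counted from the separated molecules, that is 9.6 kcal/mol higher, in electronic energy in the gas phase.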